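`O=[S@@:8]1[CH2:6][CH:5]=[CH:7][CH2:4][O:2]1>>O=[S:8]=[O:2].[CH2:6]=[CH:5][CH:7]=[CH2:4]`

`COc1ccccc1[C:5]1=[CH:7][CH2:4][O:2][S@@:8](=O)[CH2:6]1>>COc1ccccc1[C:5]([CH:7]=[CH2:4])=[CH2:6].O=[S:8]=[O:2]`

Read from left to right, both reactions drawn here are of one class: each is a retro-hetero-Diels-Alder loss of sulfur dioxide from a sultine to a diene.

The single change between the two structures is the group on C5: the hydrogen member carries a hydrogen atom there, and the 2-methoxyphenyl member carries a benzene ring with a methoxy group on the ring carbon beside the point of attachment. Each starting material is a six-membered ring that runs S8, O2, C4, C7, C5, C6 and back to S8. The sulfur also holds a second oxygen outside the ring, through a sulfur-oxygen double bond. C5 and C7 share the one carbon-carbon double bond of the ring, and C4 and C6 are methylene carbons. The bond changes are the same in both members. C6-S8 breaks and C4-O2 breaks, and these two cuts open the ring into two fragments. C6-C5 rises to a double bond, C7-C4 rises to a double bond, and C5-C7 drops to a single bond. O2-S8 rises to a double bond. C5 keeps all its neighbours, and it stands next to C6, one end of the breaking C6-S8 bond. S8 leaves with its two oxygens as sulfur dioxide. The four carbons C6, C5, C7 and C4 remain as a chain: butadiene from the hydrogen member, and butadiene bearing the 2-methoxyphenyl group on C5 from the 2-methoxyphenyl member.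

The energies in both media rest on the geometries optimised in the gas phase; a barrier means, for both members, the height above the reactant at its lowest located minimum; a gap is called only where it is larger than 1.0 kcal/mol; all barriers here are electronic energies from one level, B3LYP-D3(BJ)/def2-SVP. The members are compared by their exo transition states, and the endo ones are left out.

The hydrogen member comes to a barrier of 21.2 kcal/mol in the gas phase, the 2-methoxyphenyl member to one of 20.9 kcal/mol: 0.3 kcal/mol apart, and so too close to call.

The hydrogen member's barrier stands at 21.7 kcal/mol and the 2-methoxyphenyl member's at 20.6 kcal/mol in a conductor-like polarizable continuum model of acetonitrile: the 2-methoxyphenyl member has the lower barrier, by 1.1 kcal/mol.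

From the gas phase to the conductor-like model of acetonitrile the hydrogen member's barrier moves by +0.5 kcal/mol and the 2-methoxyphenyl member's by -0.3 kcal/mol; the gap, the 2-methoxyphenyl member's barrier less the hydrogen member's, goes from -0.3 kcal/mol to -1.1 kcal/mol: a move of 0.8 kcal/mol.

With 306 pairs of 266 reactions of this class counted, 0.5 kcal/mol is the median size of a barrier's move and 0.5 kcal/mol that of a gap's; eight of ten gaps move by 1.0 kcal/mol or less; the order that is called in the gas phase, in 158 pairs, stands in the conductor-like model of acetonitrile in 134, is turned round in none and is too close to call in 24; this pair is among those counted.

Should a further pair of this class come up, take the gap in the gas phase as the estimate of the gap in the conductor-like model of acetonitrile, usually to within 1.0 kcal/mol; a barrier's own median move, 0.5 kcal/mol, does not exceed a gap's 0.5 kcal/mol; these numbers are on the change of medium alone, not on how true the continuum model is.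

With 0.8 kcal/mol, the move of this pair's gap lies within the allowance of 1.0 kcal/mol; in the gas phase the two are too close to call; in the conductor-like model of acetonitrile the 2-methoxyphenyl member has the lower barrier.

How often such an estimate holds was counted on some computed cases of the class; for further cases it may hold less often.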